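How far along its path does the saddle point of this step lie, how does that position go with the reaction energy, and does this step go with its class?

In `C[C@@:5]1(Oc2ccccc2)[CH:9]=[CH:1][O:8]1`, C5 carries a methyl group and a phenoxy group, and its other two bonds run to the ring atoms O8 and C9. The phenoxy group is joined to C5 through its own ether oxygen, which stands outside the ring, and its benzene ring takes no part in the bonds that change. C9, next to C5, and C1, next to O8, each carry a single hydrogen and no further group, and a double bond joins them. O8 closes the chain back to C5, so C5, C9, C1 and O8 make a four-membered ring. C5 bears four different groups, and the drawing gives it a fixed configuration. The product side of the step is `C/[C:5](Oc1ccccc1)=[CH:9]\[CH:1]=[O:8]`. This is an open chain of the same atoms: C1 carries a hydrogen and the carbonyl oxygen O8 as an aldehyde group, and C5, still with its methyl and phenoxy groups, is an alkene carbon doubly bonded to C9.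

As drawn, from left to right, this step is a four-electron ring opening of a 2H-oxete.

Four bonds between the labelled atoms change in this step. O8-C5 breaks, and the four-membered ring opens there. O8-C1 rises to a double bond. The ring oxygen of the reactant is then the carbonyl oxygen of the aldehyde. C9-C5 rises to a double bond, and C5 is an alkene carbon in the product, with no stereocentre left. C1-C9, the double bond of the reactant, drops to a single bond and remains as the link between the two double bonds of the product. Reactant and product are isomers, and no bond forms between atoms that stand unbonded in the reactant. The methyl group, the phenoxy group and the hydrogens on C9 and C1 stay on the same atoms from one end of the step to the other.

A bond's progress is the share made of its change in Wiberg bond order from end to end of the path; the energies, electronic, in the gas phase, at B3LYP-D3(BJ)/def2-SVP, count from the minimum at the reactant end of the path. 11.1 kcal/mol up to the saddle point, -29.8 kcal/mol from end to end of the path. At the saddle point O8-C5 measures 2.07 Å (bond order 0.37). At the saddle point the breaking bond has come 60% of its way; its class, 209 steps computed alike, has a median of 48%, with eight of ten from 45% to 57%: this step lies over the upper end of that span. Up to a reaction energy of -27.6 kcal/mol, their median, these steps make up the more downhill half, with saddle points at a median of 48%; the other half at 50%: in this class the two halves do not part clearly; this step is of the more downhill half. Beside two other classes computed alike, from the most downhill on, each with its median reaction energy and the median of how far the bonds have come at its saddle points: 120 steps of the kind a 1,3-dipolar cycloaddition of an azomethine imine to an alkene: -37.5 kcal/mol, 31%; this step's own class, 209 steps: -27.6 kcal/mol, 48%; 210 steps of the kind a Diels-Alder reaction of an azine with an alkene: -7.0 kcal/mol, 42%. At the more reliable ωB97M-V/def2-TZVP the median reaction energy for the Diels-Alder reaction of an azine with an alkene would be about -13 kcal/mol in place of -7.0 kcal/mol.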